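`FC(F)(F)[C:8]([CH:4]=[CH2:5])=[CH2:9].Fc1c(F)c(F)c(C[CH:1]=[O:2])c(F)c1F`

One position changes across this series: the group on the methylene carbon joined to the aldehyde carbon C1. Five groups are tried there: pentafluorophenyl, fluoro, 3,5-difluorophenyl, 4-fluorophenyl and 3-fluorophenyl. The other partner in all five is the diene `[CH2:5]=[CH:4][C:8](=[CH2:9])C(F)(F)F`, with the trifluoromethyl group on C8.

What do the five reactions share? Written out for the pentafluorophenyl member, the step is `FC(F)(F)[C:8]([CH:4]=[CH2:5])=[CH2:9].Fc1c(F)c(F)c(C[CH:1]=[O:2])c(F)c1F>>Fc1c(F)c(F)c(C[C@@H:1]2[CH2:5][CH:4]=[C:8](C(F)(F)F)[CH2:9][O:2]2)c(F)c1F`, and for the fluoro member it is `FC(F)(F)[C:8]([CH:4]=[CH2:5])=[CH2:9].FC[CH:1]=[O:2]>>FC[C@@H:1]1[CH2:5][CH:4]=[C:8](C(F)(F)F)[CH2:9][O:2]1`. The aldehyde carbon C1 bonds to the diene terminus C5, and the aldehyde oxygen O2 bonds to the other terminus, C9. Two bonds form in this way: C5-C1 and C9-O2. In the drawn product, C4-C8 rises to a double bond, while C5-C4, C8-C9 and C1-O2 each drop to a single bond. The product ring holds six atoms, namely C1, C5, C4, C8, C9 and O2. The trifluoromethyl group remains on C8 in that ring, and the methylene carbon with the varied group remains attached to C1. At the transition state, too, the reacting atoms of every member form a ring of six atoms.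

Where, then, do the members differ? The whole difference lies beyond the six reacting atoms, on the methylene carbon outside the ring. The atoms that take up the new bonds are the same throughout. As drawn, the members fall into two groups. The fluoro member stands alone, with a fluorine atom directly on the methylene carbon: `O=CCF`. The other four carry a phenyl ring on that carbon, and they differ in where its fluorine atoms sit. In `O=CCc1c(F)c(F)c(F)c(F)c1F` every ring carbon free to bear one does so, and this is the one phenyl member with fluorine on the ortho carbons. In `O=CCc1cc(F)cc(F)c1` both meta carbons bear fluorine, in `O=CCc1cccc(F)c1` one meta carbon does, and in `O=CCc1ccc(F)cc1` the para carbon does.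

How high is the barrier in each member? One convention comes before the energies enter: unless something else is named, an energy here is an electronic energy at ωB97M-V/def2-TZVP on geometries from B3LYP-D3(BJ)/def2-SVP in the gas phase and a barrier is counted from the separated molecules. The members are compared by their exo transition states, and the endo ones are left out. In rising order of the barrier in electronic energy above the separated molecules at ωB97M-V/def2-TZVP//B3LYP-D3(BJ)/def2-SVP in the gas phase: the 3,5-difluorophenyl member, 22.7 kcal/mol, and the fluoro member, 22.7 kcal/mol, and the 4-fluorophenyl member, 23.0 kcal/mol, and the 3-fluorophenyl member, 23.1 kcal/mol, about the same; the pentafluorophenyl member, 25.2 kcal/mol. Across the five, the calculation finds a range of 2.5 kcal/mol between the lowest and the highest value of the barrier in electronic energy above the separated molecules at ωB97M-V/def2-TZVP//B3LYP-D3(BJ)/def2-SVP in the gas phase in the series.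

Does the reaction energy change from member to member along with the barrier? Starting from the group with fluorine on every free ring carbon, there is a reaction energy of -31.3 kcal/mol in electronic energy between the separate, relaxed molecules of the two sides at ωB97M-V/def2-TZVP//B3LYP-D3(BJ)/def2-SVP in the gas phase for the pentafluorophenyl member. The lone fluorine on the methylene carbon comes with a reaction energy of -32.2 kcal/mol in electronic energy between the separate, relaxed molecules of the two sides at ωB97M-V/def2-TZVP//B3LYP-D3(BJ)/def2-SVP in the gas phase for the fluoro member. Among the remaining phenyl groups, the pair of meta fluorines goes with a reaction energy of -31.6 kcal/mol in electronic energy between the separate, relaxed molecules of the two sides at ωB97M-V/def2-TZVP//B3LYP-D3(BJ)/def2-SVP in the gas phase for the 3,5-difluorophenyl member. Next stands a reaction energy of -30.9 kcal/mol in electronic energy between the separate, relaxed molecules of the two sides at ωB97M-V/def2-TZVP//B3LYP-D3(BJ)/def2-SVP in the gas phase for the 4-fluorophenyl member. The remaining group has a reaction energy of -30.9 kcal/mol in electronic energy between the separate, relaxed molecules of the two sides at ωB97M-V/def2-TZVP//B3LYP-D3(BJ)/def2-SVP in the gas phase for the 3-fluorophenyl member.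

Where on the path does the saddle point stand, and how do the two forming bonds look there? For what comes now, the charges are IAO charges and the bond orders are of Wiberg's kind, in the IAO basis, at B3LYP-D3(BJ)/def2-SVP. As for the position along the path, the transition state is central in all five members. The two distances are the next quantity to ask about. The optimised structures have lengths of 2.11 Å for C5-C1 and 1.99 Å for C9-O2 at the transition state of the pentafluorophenyl member, and lengths of 2.08 Å for C5-C1 and 2.01 Å for C9-O2 at the transition state of the fluoro member. The three remaining members show lengths of 2.09 Å for C5-C1 and 1.99 Å for C9-O2 at the transition state of the 3,5-difluorophenyl member, lengths of 2.09 Å for C5-C1 and 1.99 Å for C9-O2 at the transition state of the 4-fluorophenyl member and lengths of 2.08 Å for C5-C1 and 1.99 Å for C9-O2 at the transition state of the 3-fluorophenyl member.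

What of the charges on the aldehyde atoms, the two atoms closest to the varied group among those that react? The carbon comes next. The saddle points place C1 with a charge of 0.17 e at the transition state of the pentafluorophenyl member and C1 with a charge of 0.15 e at the transition state of the fluoro member. The other phenyl members have C1 with a charge of 0.17 e at the transition state of the 3,5-difluorophenyl member, C1 with a charge of 0.17 e at the transition state of the 4-fluorophenyl member and C1 with a charge of 0.17 e at the transition state of the 3-fluorophenyl member. The oxygen remains. Here the calculation has O2 with a charge of -0.42 e at the transition state of the pentafluorophenyl member and O2 with a charge of -0.43 e at the transition state of the fluoro member. The series is completed by O2 with a charge of -0.43 e at the transition state of the 3,5-difluorophenyl member, O2 with a charge of -0.43 e at the transition state of the 4-fluorophenyl member and O2 with a charge of -0.43 e at the transition state of the 3-fluorophenyl member.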